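The step `Cl[C:6]([CH:5]=[CH2:3])=[CH2:8].N#Cc1cccc([CH:7]=[O:1])c1>>N#Cc1cccc([C@@H:7]2[CH2:3][CH:5]=[C:6](Cl)[CH2:8][O:1]2)c1` has to make two new bonds, C3-C7 and C8-O1. No atom leaves, and the drawn double bonds shift: C7-O1 drops to a single bond, C3-C5 drops to a single bond, C6-C8 drops to a single bond, and C5-C6 rises to a double bond. The step drawn here, read from left to right, is a hetero-Diels-Alder reaction of a diene with a heterodienophile. Partner A is `[CH2:3]=[CH:5][C:6](=[CH2:8])Cl`, which bears C3, C5, C6 and C8, and partner B is `N#Cc1cccc([CH:7]=[O:1])c1`, which bears O1 and C7. C3 and C8 are the two methylene ends of partner A, and the chlorine stands on C6, one of its inner carbons. C7 is the aldehyde carbon; it bears a benzene ring with a cyano group in the meta position. The drawn product holds a ring of six atoms: O1, C7, C3, C5, C6 and C8, with the chlorine on the new double bond and C7 as a stereocentre. Do C3-C7 and C8-O1 grow in one event, or does one of them run ahead? How far has each come at the top of the path?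

For these questions, by bond order is meant the Wiberg bond order in the IAO basis, by charge the IAO charge, at B3LYP-D3(BJ)/def2-SVP. The reacting atoms form a ring of six atoms, and the transition state is endo. The optimised saddle point has C3-C7 at 2.10 Å and C8-O1 at 1.94 Å at the transition state. The bond order of C3-C7 at the transition state, 0.44, and that of C8-O1, 0.42, are about the same, and at the transition state, C3-C7 and C8-O1 are about equally far along. Along the path C3-C7 and C8-O1 change together, and the path runs in one stage. On average the two forming bonds stand at 43% of their change in bond order at the transition state, and the transition state is central. The computed structure also carries a bond order of 1.40 for C7-O1 at the transition state and a bond order of 1.41 for C5-C6. Which partner gives up electrons on the way there? Partner A has given up 0.20 e of charge at the transition state, and partner B has taken up 0.20 e of charge at the transition state. Among the frontier orbitals, the gap from the HOMO of partner B to the LUMO of partner A at B3LYP-D3(BJ)/def2-SVP, 6.4 eV, is larger than the gap from the HOMO of partner A to the LUMO of partner B at B3LYP-D3(BJ)/def2-SVP, 4.2 eV.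

How high is the climb, and what does it cost to bend each partner into shape? Here the level is M06-2X/def2-TZVP//B3LYP-D3(BJ)/def2-SVP in the gas phase, energies are told in electronic energy and a barrier is measured from the separated molecules, save where something else is named. The calculation arrives at a barrier that comes to 25.4 kcal/mol above the separated molecules, in electronic energy at M06-2X/def2-TZVP//B3LYP-D3(BJ)/def2-SVP in the gas phase. Bending the partners has its own account: the 27.9 kcal/mol of electronic energy to distort partner A, the 12.2 kcal/mol of electronic energy to distort partner B and the electronic interaction energy of -20.0 kcal/mol between them add up to the barrier of 20.1 kcal/mol in electronic energy above the separated molecules at B3LYP-D3(BJ)/def2-SVP in the gas phase. The path ends with a -26.4 kcal/mol reaction energy between the separate, relaxed molecules of the two sides, in electronic energy at M06-2X/def2-TZVP//B3LYP-D3(BJ)/def2-SVP in the gas phase.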